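What sits on the atoms that are to react? The first reactant is `C[N+:9](=[CH2:3])[N-:4]C(=O)C(F)(F)F`. C3 is a bare methylene end, double-bonded to N9, and N9 bears a methyl group and the formal positive charge. N4, joined to N9, bears the formal negative charge and a trifluoroacetyl group. The second reactant is `c1coc([C:1]#[CH:5])c1`. C1 and C5 are the two carbons of the triple bond: C1 bears a furan ring through the ring carbon next to oxygen, and C5 bears its hydrogen.

What has to be decided, then? Each end of the first reactant must find a carbon of the triple bond, and two pairings exist. In `C[N+:9](=[CH2:3])[N-:4]C(=O)C(F)(F)F.c1coc([C:1]#[CH:5])c1>>C[N:9]1[CH2:3][C:1](c2ccco2)=[CH:5][N:4]1C(=O)C(F)(F)F`, C3-C1 forms and N4-C5 forms; this is the substituted carbon at carbon path, with the furan-bearing carbon bonded to the methylene. In `C[N+:9](=[CH2:3])[N-:4]C(=O)C(F)(F)F.c1coc([C:1]#[CH:5])c1>>C[N:9]1[CH2:3][CH:5]=[C:1](c2ccco2)[N:4]1C(=O)C(F)(F)F`, C3-C5 forms and N4-C1 forms; this is the substituted carbon at nitrogen path, with the furan-bearing carbon bonded to the acylated nitrogen. Either way C3-N9 drops to a single bond, and the carbon-carbon triple bond becomes a double bond. Each product as drawn holds one new five-membered ring.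

Can the drawing alone choose between the pairings? From the structures one would expect C3 to be the electrophilic end. N4 should be a weak nucleophile under the pull of the trifluoroacetyl carbonyl. The forecaster reasoned that the furan ring would make C5 the nucleophilic carbon of the alkyne. It thought that any positive character should gather on C1, where the furan ring could spread it. The forecaster expected that C3-C5 would form first and that N4 would then close onto C1. The forecaster judged that the match of the polar ends would count for more than the placing of the furan ring beside the acylated nitrogen. The forecaster expected that the substituted carbon at nitrogen path would have the lower barrier.

Unless something else is named, an energy here is an electronic energy at ωB97M-V/def2-TZVP on geometries from B3LYP-D3(BJ)/def2-SVP in the gas phase and a barrier is counted from the separated molecules. On the barriers, the blind forecast that the substituted carbon at nitrogen path would have the lower barrier does not hold: the barrier in electronic energy above the separated molecules at ωB97M-V/def2-TZVP//B3LYP-D3(BJ)/def2-SVP in the gas phase on the substituted carbon at carbon path, 8.5 kcal/mol, and that on the substituted carbon at nitrogen path, 9.5 kcal/mol, are about the same.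

How wide is the gap, exactly? The barrier in electronic energy above the separated molecules at ωB97M-V/def2-TZVP//B3LYP-D3(BJ)/def2-SVP in the gas phase of the substituted carbon at nitrogen path and that of the substituted carbon at carbon path lie 0.9 kcal/mol apart, which counts as about the same. The substituted carbon at carbon path and the substituted carbon at nitrogen path lie too close to name a winner.

What can the structures of the two saddle points add? Two things must be known: how long each forming bond still is, and where the charge lies. The charges are IAO charges and the bond orders are of Wiberg's kind, in the IAO basis, at B3LYP-D3(BJ)/def2-SVP. Start with the pairing of C3 and C1: the optimised structure has 2.21 Å for C3-C1 and 2.30 Å for N4-C5 at the transition state of the substituted carbon at carbon path. Its rival shows 2.05 Å for C3-C5 and 2.91 Å for N4-C1 at the transition state of the substituted carbon at nitrogen path. On that second path, which of the two bonds has moved on? At the transition state of the substituted carbon at nitrogen path, N4-C1 is less advanced than C3-C5. And where do both saddle points stand along their paths? The transition state is early in both paths.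

Does the charge on the reacting ends differ between the two? At the methylene end, the charge on C3 at the transition state of the substituted carbon at carbon path, -0.15 e, and that at the transition state of the substituted carbon at nitrogen path, -0.15 e, are about the same. At the acylated nitrogen, the charge on N4 at the transition state of the substituted carbon at carbon path, -0.31 e, is more positive than that at the transition state of the substituted carbon at nitrogen path, -0.35 e. And the two alkyne carbons? The calculation shows C1 with a charge of -0.09 e at the transition state of the substituted carbon at carbon path and C5 with a charge of -0.17 e. Its counterpart shows C1 with a charge of 0.00 e at the transition state of the substituted carbon at nitrogen path and C5 with a charge of -0.21 e.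

What of the products at the end of each path? The reaction energy in electronic energy between the separate, relaxed molecules of the two sides at ωB97M-V/def2-TZVP//B3LYP-D3(BJ)/def2-SVP in the gas phase on the substituted carbon at nitrogen path, -59.3 kcal/mol, is higher than that on the substituted carbon at carbon path, -61.5 kcal/mol.

One check is left: what do the barriers look like at the level of the geometries themselves? The barrier in electronic energy above the separated molecules at B3LYP-D3(BJ)/def2-SVP in the gas phase on the substituted carbon at carbon path, 3.8 kcal/mol, is higher than that on the substituted carbon at nitrogen path, 1.4 kcal/mol.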